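What does the step `[CH:8]#[N+:1][CH2-:5].Fc1c(F)c(F)c([C:3]#[CH:4])c(F)c1F>>Fc1c(F)c(F)c([C:3]2=[CH:4][CH2:5][N:1]=[CH:8]2)c(F)c1F` make, how high is its barrier, and what margin belongs on a further reaction of its class?

In the alkyne `[CH:4]#[C:3]c1c(F)c(F)c(F)c(F)c1F`, C3 carries a pentafluorophenyl group, a benzene ring with five fluorine atoms whose sixth ring carbon is bonded to C3, and C4 carries one hydrogen. In `[CH:8]#[N+:1][CH2-:5]`, C8 carries one hydrogen and is joined by a triple bond to N1. N1 bears a formal positive charge and is also bonded to C5, a methylene end with a formal negative charge. The step drawn here, read from left to right, is a 1,3-dipolar cycloaddition of a nitrile ylide to an alkyne.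

The ylide brings a chain of three atoms, C8, N1 and C5, with C8 and C5 as its two ends. The alkyne brings two atoms, C3 and C4. Two bonds form, and each links one end of the chain to one alkyne carbon. The pairing can be read from the drawing. C8-C3 forms between the end with the hydrogen and the alkyne carbon with the aryl group. C5-C4 forms between the methylene end and the alkyne carbon with the hydrogen. C3-C4 drops from a triple to a double bond. The aryl group takes no part in these changes, and its five fluorine atoms stand on the same ring carbons on both sides of the arrow.

The product is neutral as drawn, with no formal charge on N1 or C5, and it holds a new five-membered ring. In that ring, a double bond joins N1 to C8, C8 and C4 each bear one hydrogen, C5 bears two, and C3 bears the aryl group.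

In this class two molecules meet at the saddle point; level, geometries and harmonic frequencies: B3LYP-D3(BJ)/def2-SVP; ideal gases, 298.15 K, 1 atm each; barriers count from the separated molecules. A Gibbs free energy of activation adds to the electronic barrier the changes in zero-point energy, thermal enthalpy and, times minus the temperature, entropy. In electronic energy 4.2 kcal/mol, in free energy 16.2 kcal/mol: this reaction's correction comes to +12.0 kcal/mol. The entropy term alone comes to +11.4 kcal/mol: at the saddle point two molecules move as one unit, and free motion has turned into vibration. Four in five of 31 counted reactions of the class show a correction from +11.3 kcal/mol to +13.9 kcal/mol, median +12.4 kcal/mol; here it lies inside that range. What to try on a further reaction of the class: add 12.4 kcal/mol, allow a margin of 1.5 kcal/mol; at least four cases in five stayed inside that. Here: 4.2 kcal/mol plus 12.4 kcal/mol makes 16.6 kcal/mol, against 16.2 kcal/mol computed: 0.4 kcal/mol apart, inside the margin.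

How often such an estimate holds was counted on some computed cases of the class; for further cases it may hold less often.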